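I begin with what is drawn. The phenoxy member is `c1ccc(O/[CH:5]=[CH:1]/[O:4][CH2:7][C:3]#[CH:2])cc1`. The phenyl member is `c1ccc(/[CH:5]=[CH:1]/[O:4][CH2:7][C:3]#[CH:2])cc1`. C5 carries the varied group, and C5 is double-bonded to C1. C1 carries O4. O4 is joined to C7, C7 is joined to C3, and C3 is triple-bonded to the terminal C2.

Now I write the step for the phenoxy member: `c1ccc(O/[CH:5]=[CH:1]/[O:4][CH2:7][C:3]#[CH:2])cc1>>c1ccc(O[C@@H:5]([CH:2]=[C:3]=[CH2:7])[CH:1]=[O:4])cc1`. C5-C2 forms and O4-C7 breaks. C1-O4 and C3-C7 rise to double bonds, C5-C1 drops to a single bond, and C2-C3 drops from a triple to a double bond. The reacting atoms form a ring of six atoms at the transition state. So the varied group sits directly on an atom that takes a new bond.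

The forecaster reasoned that C5 would take on negative and radical density at the saddle point. It reasoned that a phenyl ring would spread that density over its carbons. It argued that the lone pairs of the phenoxy oxygen would repel that density. It assumed that the phenoxy reactant would start out stabilized by both of its oxygens and would give up part of that at the saddle point. The forecaster expected the phenyl member to have the lower barrier, and it guessed a size for the gap.

I need energies now. The level is ωB97M-V/def2-TZVP//B3LYP-D3(BJ)/def2-SVP in the gas phase and the energies are given in electronic energy, unless something else is named; a barrier is counted from the reactant at its lowest located minimum. First, the order of the two members: the blind forecast that the phenyl member would have the lower barrier does not hold: the barrier in electronic energy above the reactant at its lowest located minimum at ωB97M-V/def2-TZVP//B3LYP-D3(BJ)/def2-SVP in the gas phase for the phenoxy member, 29.6 kcal/mol, is lower than that for the phenyl member, 30.9 kcal/mol. The blind forecast of 2.5 kcal/mol for the gap by which the phenyl member would lie below the other, both barriers taken in electronic energy above the reactant at its lowest located minimum at ωB97M-V/def2-TZVP//B3LYP-D3(BJ)/def2-SVP in the gas phase, came out 3.8 kcal/mol too large. Going from the phenoxy member to the phenyl member on C5, the barrier in electronic energy above the reactant at its lowest located minimum at ωB97M-V/def2-TZVP//B3LYP-D3(BJ)/def2-SVP in the gas phase of the phenyl member lies 1.3 kcal/mol above that of the phenoxy member.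

Next I look inside each saddle point. By bond order is meant the Wiberg bond order in the IAO basis, by charge the IAO charge, at B3LYP-D3(BJ)/def2-SVP. The transition state is early in both members. I take C5-C2 and then O4-C7, with the charges on O4 and C7 beside them. The two members are about the same in the share of its change in bond order that C5-C2 has made, the share of its change in bond order that O4-C7 has made, the charge on O4 and the charge on C7, all at the transition state. Within the phenoxy member I can place the two bonds: at the transition state of the phenoxy member, O4-C7 is further along than C5-C2.

I turn to C5 and C2. The charge on C5 at the transition state of the phenyl member, -0.16 e, is more negative than that at the transition state of the phenoxy member, 0.04 e. The charge on C2 at the transition state of the phenoxy member, -0.20 e, is more negative than that at the transition state of the phenyl member, -0.17 e.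

The step ends at `[CH2:7]=[C:3]=[CH:2][C@@H:5]([CH:1]=[O:4])Oc1ccccc1` and `[CH2:7]=[C:3]=[CH:2][C@H:5]([CH:1]=[O:4])c1ccccc1`, each an aldehyde with an allene on the carbon that was C5. For these two ends, the reaction energy in electronic energy between the separate, relaxed molecules of the two sides at ωB97M-V/def2-TZVP//B3LYP-D3(BJ)/def2-SVP in the gas phase for the phenoxy member, -24.5 kcal/mol, is lower than that for the phenyl member, -20.2 kcal/mol.

Last, I turn to the level of the geometries: the barrier in electronic energy above the reactant at its lowest located minimum at B3LYP-D3(BJ)/def2-SVP in the gas phase for the phenoxy member, 24.0 kcal/mol, is lower than that for the phenyl member, 26.6 kcal/mol.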